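The starting alcohol `C1OC[C@@H:6]([CH2:2][OH:1])[CH2:9]1` is a saturated five-membered ring with one ring oxygen. C6 carries the hydroxymethyl group, made up of C2 and O1 with H1 on the oxygen, and its ring neighbour C9 is a plain methylene carrying H9. The reaction as drawn is `C1OC[C@@H:6]([CH2:2][OH:1])[CH2:9]1>>C1OC[CH:6]=[CH:9]1.[H][H].[O:1]=[CH2:2]`. One molecule goes to three: the ring alkene `C1=CCOC1`, `[H][H]` and `C=O`.

Reading the drawing bond by bond, three bonds must break: C2-C6, C9-H9 and O1-H1. H1-H9 forms. In the ring, C6-C9 rises to a double bond. In the side chain, O1-C2 rises to a double bond. At the saddle point the reacting atoms form a ring of six atoms.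

The saddle point and the minima on both sides were optimised at B3LYP-D3(BJ)/def2-SVP, and every other level here is a single point on those geometries. What does this step cost, and how far does the number differ from level to level? What follows is electronic energy at B3LYP-D3(BJ)/def2-SVP in the gas phase wherever nothing else is named, with each barrier counted from the minimum at the reactant end of the path.

The climb from the alcohol comes out as a barrier of 81.2 kcal/mol in electronic energy above the minimum at the reactant end of the path at B3LYP-D3(BJ)/def2-SVP in the gas phase. Next in line stands a barrier of 83.1 kcal/mol in electronic energy above the minimum at the reactant end of the path at B3LYP/def2-SVP//B3LYP-D3(BJ)/def2-SVP in the gas phase. With another functional and another basis set, the calculation arrives at a barrier of 90.7 kcal/mol in electronic energy above the minimum at the reactant end of the path at ωB97M-V/def2-TZVP//B3LYP-D3(BJ)/def2-SVP in the gas phase.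

Now the product end of the path. The whole step comes to a reaction energy of 48.9 kcal/mol in electronic energy between the minima at the two ends of the path at B3LYP-D3(BJ)/def2-SVP in the gas phase. Beside it stands a reaction energy of 47.7 kcal/mol in electronic energy between the minima at the two ends of the path at B3LYP/def2-SVP//B3LYP-D3(BJ)/def2-SVP in the gas phase. The last entry is a reaction energy of 52.0 kcal/mol in electronic energy between the minima at the two ends of the path at ωB97M-V/def2-TZVP//B3LYP-D3(BJ)/def2-SVP in the gas phase.

Back to the barrier: how large is the shift for each level, and in which direction? At B3LYP-D3(BJ)/def2-SVP, in electronic energy, the D3(BJ) dispersion term lowers the barrier, counted from the minimum at the reactant end of the path, by 1.9 kcal/mol. For the remaining level, in electronic energy in the gas phase, the change from B3LYP-D3(BJ)/def2-SVP to ωB97M-V/def2-TZVP//B3LYP-D3(BJ)/def2-SVP raises the barrier, counted from the minimum at the reactant end of the path, by 9.6 kcal/mol.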